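What could the forecaster see, and what stayed hidden from it? It could see the structures and the bonds that change, with the level and the medium, and it could see no number of any calculation. The reaction is `O=[c:8]1o[c:1](O)[cH:9][nH:7]1>>[H]/[N:7]=[CH:9]/[C@@:1]1(O)O[C:8]1=O`.

What does the drawing itself settle? The reactant is a five-membered ring of N7, C8, the ring oxygen, C1 and C9. C8 carries the carbonyl oxygen, C1 carries a hydroxyl group and N7 carries a hydrogen. In the product, C8 and C1 share the ring oxygen in a three-membered ring. C1 keeps its hydroxyl group, and C9 hangs from C1 as the carbon of an open imine. C8-C1 forms and N7-C8 breaks, so the nitrogen leaves the ring along with C9. N7-C9 rises to a double bond and C1-C9 drops to a single bond.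

What can be inferred from that alone? The forecaster reasoned that the delocalised ring would be given up in this step. It expected the conjugation of the nitrogen with the carbonyl to go as well. A three-membered ring bearing a carbonyl should be costly to build, and the forecaster concluded that the step would be strongly uphill. The forecaster thought a shift of carbon across so small a framework intrinsically difficult, and it reasoned that the barrier would exceed those of ordinary ring-opening steps. The forecaster argued that so uphill a step should have a saddle resembling its product. That should mean a late transition state, with C8-C1 fairly well formed and N7-C8 substantially stretched.

Is there a saddle at all for this shift? The calculation locates one with a single imaginary frequency of 712i cm-1, and along the path the bonds change in one stage. In it the reacting atoms form a ring of four atoms.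

What does the climb cost? Barriers are counted from the minimum at the reactant end of the path; unless something else is named they are given in electronic energy, in the gas phase, at ωB97M-V/def2-TZVP//B3LYP-D3(BJ)/def2-SVP. The two ends of the path need comparing to begin with, and here the calculation has a reaction energy in electronic energy between the minima at the two ends of the path at ωB97M-V/def2-TZVP//B3LYP-D3(BJ)/def2-SVP in the gas phase that comes to 42.4 kcal/mol. For the saddle itself it reports a barrier in electronic energy above the minimum at the reactant end of the path at ωB97M-V/def2-TZVP//B3LYP-D3(BJ)/def2-SVP in the gas phase that comes to 86.8 kcal/mol. The blind forecast of 52.0 kcal/mol for the barrier in electronic energy above the minimum at the reactant end of the path at ωB97M-V/def2-TZVP//B3LYP-D3(BJ)/def2-SVP in the gas phase lies 34.8 kcal/mol under the calculated value.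

What does the saddle look like? Take the bond that breaks: the optimised structures have N7-C8 measuring 1.37 Å at the reactant end of the path and N7-C8 measuring 2.02 Å at the transition state. The forecast of 1.90 Å for N7-C8 is 0.12 Å shorter than the calculated value and counts as a hit. The new bond is the next thing to ask about, and the saddle has C8-C1 measuring 1.86 Å. For that distance, the forecast of 1.95 Å for C8-C1 is 0.09 Å longer than the calculated value and counts as a hit. The end of the path has C8-C1 measuring 1.47 Å at the product end of the path. Which of the two bonds carries the motion across the saddle? Of the stretching of the two forming and breaking bonds in the imaginary mode, C8-C1 makes up 57%, and of the stretching of the two forming and breaking bonds in the imaginary mode, N7-C8 makes up 43%.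

How much bonding remains at these distances? Here by bond order is meant the Wiberg bond order in the IAO basis, by charge the IAO charge, at B3LYP-D3(BJ)/def2-SVP. The saddle has C8-C1 with a bond order of 0.35 at the transition state and N7-C8 with a bond order of 0.37. The two bonds at C9 appear with N7-C9 with a bond order of 1.62 and C1-C9 with a bond order of 1.26.

Where does the charge go on the way up? The nitrogen comes with N7 with a charge of -0.31 e at the reactant end of the path and N7 with a charge of -0.42 e at the transition state. The calculation assigns the carbon of the carbonyl C8 with a charge of 0.55 e at the reactant end of the path and C8 with a charge of 0.59 e at the transition state. The hydroxyl-bearing carbon has C1 with a charge of 0.36 e at the reactant end of the path and C1 with a charge of 0.18 e at the transition state.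

One question remains: how far along has each bond come? C8-C1 has made 39% of its change in bond order, and N7-C8 has made 70% of its change in bond order. Set side by side, at the transition state, C8-C1 is less advanced than N7-C8. The two forming and breaking bonds have made 54% of their change in bond order on average at the transition state, and the saddle has a synchronicity of 0.72 at the transition state. On the position of the saddle along the path, the blind forecast that the transition state would be late does not hold: the saddle point is central.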